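The discussion starts at the reactant end of the path, with the bicyclic `COC(OC)[C@H]1C[C@H]2N=C[C@@H]1N=N2`, and the step in question is drawn as `COC(OC)[C@H]1C[C@@H:1]2[N:9]=[N:8][C@H:5]1[CH:3]=[N:2]2>>COC(OC)[C@H]1C[CH:1]=[N:2][CH:3]=[CH:5]1.[N:8]#[N:9]`. The step drawn here, read from left to right, is a retro-Diels-Alder loss of dinitrogen from the bicyclic adduct of an azine and an alkene.

In the reactant, C1 and C5 are the bridgeheads, and three bridges of two atoms each connect them. One bridge is the pair N8 and N9, joined by a double bond, with N9 on C1 and N8 on C5. A second is the pair N2 and C3, also joined by a double bond, with N2 on C1 and C3 on C5. The third consists of a methylene carbon on C1 and a ring carbon on C5, and that ring carbon bears the dimethoxymethyl group. Each pair of bridges closes a six-membered ring.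

On the right of the arrow stands the six-membered ring of `COC(OC)[C@@H]1[CH:5]=[CH:3][N:2]=[CH:1]C1`, which keeps C1, N2, C3, C5 and both carbons of the third bridge, while N8 and N9 have left as `[N:8]#[N:9]`. Two bonds break, C5-N8 and N9-C1, and none forms as drawn. In the drawing, N2-C3 drops to a single bond, while C1-N2 and C5-C3 each rise to a double bond. N8-N9 ends as the triple bond of dinitrogen. The drawing leaves open how the two breaking bonds share the path and how high the path climbs.

Two conventions apply from here on. By bond order is meant the Wiberg bond order in the IAO basis, by charge the IAO charge. The level here is B3LYP-D3(BJ)/def2-SVP in the gas phase and the kind of energy electronic energy, save where another is named; a barrier is measured from the minimum at the reactant end of the path.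

Where does the transition state lie? 27% of the stretch of the path in which the bonds change lies before the transition state. At that place the atoms to watch are C5, N8, N9 and C1, and 27% of the way along the stretch of the path in which the bonds change the electronic energy at B3LYP-D3(BJ)/def2-SVP in the gas phase lies 7.6 kcal/mol above the minimum at the reactant end of the path; C5-N8 measures 1.85 Å (bond order 0.56), N9-C1 measures 1.80 Å (0.58). The calculation puts the step at a barrier above the minimum at the reactant end of the path, in electronic energy at B3LYP-D3(BJ)/def2-SVP in the gas phase that comes to 7.6 kcal/mol. Right beside it stands a barrier above the minimum at the reactant end of the path, in electronic energy at ωB97M-V/def2-TZVP//B3LYP-D3(BJ)/def2-SVP in the gas phase that comes to 11.0 kcal/mol.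

Which of the two breaking bonds has come further at the transition state? At the transition state, C5-N8 and N9-C1 are about equally far along. And do C5-N8 and N9-C1 change together or one after the other? Along the path C5-N8 and N9-C1 change together. Where along the stretch does each of them reach the midpoint of its change? C5-N8 reaches half of its change at 33% of the stretch of the path in which the bonds change, and N9-C1 reaches half of its change at 35% of that stretch. How far have the bond changes come at the transition state? Judged by how far the bond changes have come at the transition state, 39% on average (under 40% early, over 60% late), the transition state is early; the per cent of the stretch says where it lies on the way, which is another measure. Along the path the bonds change in one stage.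

Turning to C5-N8 and N9-C1 once more, 76% of the way along the stretch of the path in which the bonds change the electronic energy at B3LYP-D3(BJ)/def2-SVP in the gas phase lies 13.1 kcal/mol below the minimum at the reactant end of the path; C5-N8 measures 2.32 Å (bond order 0.10), N9-C1 measures 2.31 Å (0.10). The path goes on beyond the point at 76% of that stretch: the energy there is still 19.2 kcal/mol above the minimum at the product end of the path. The step has a reaction energy between the minima at the two ends of the path, in electronic energy at B3LYP-D3(BJ)/def2-SVP in the gas phase that comes to -32.3 kcal/mol.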